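The bonds to be made and broken can be read from the atom labels of the reaction as drawn: `CC(C)Cc1ccc[n:2]c1.[CH2:5]1[O:8][O:1]1>>CC(C)Cc1ccc[n+:2]([O-:8])c1.[CH2:5]=[O:1]`. The step drawn here, read from left to right, is an oxidation of a pyridine at nitrogen to its N-oxide by a dioxirane. N2-O8 has to form, and both O8-O1 and O8-C5 have to break. The pyridine `CC(C)Cc1ccc[n:2]c1` is a six-membered ring with an isobutyl group on the ring carbon two bonds away from N2. N2 is a neutral ring nitrogen with two ring carbons as its neighbours and no hydrogen on it. The dioxirane `[CH2:5]1[O:8][O:1]1` is a three-membered ring of C5, O1 and O8. C5 is a methylene carbon bonded to both oxygens, and O8 and O1 are also bonded to each other, with no formal charge on either. What is new in the product `CC(C)Cc1ccc[n+:2]([O-:8])c1` is the N2-O8 bond: N2 now bears a formal positive charge, and O8, bonded to N2 alone, bears a formal negative charge. C5 and O1 leave as formaldehyde, `[CH2:5]=[O:1]`, in which O1-C5 rises to a double bond. Barriers from the separated molecules, in electronic energy, in the gas phase, on geometries optimised at B3LYP-D3(BJ)/def2-SVP. This step's barrier reads 9.1 kcal/mol at B3LYP-D3(BJ)/def2-SVP and 9.3 kcal/mol at B3LYP-D3(BJ)/def2-TZVP, a move by +0.2 kcal/mol. The moves of 33 steps computed alike in its class have the median +0.9 kcal/mol; eight of ten moves range from +0.2 kcal/mol to +2.2 kcal/mol: this step lies at the lower edge of that span. The class moves by +0.9 kcal/mol in the median, by less than its allowance; on a single step the median may help or not; for a next step computed alike expect the barrier at B3LYP-D3(BJ)/def2-TZVP within 1.3 kcal/mol of its barrier at B3LYP-D3(BJ)/def2-SVP plus the class's median: the sum lay that near in eight of ten or more of the steps counted. Left as they are, this step's two barriers are 0.2 kcal/mol apart; adding the median gives 10.0 kcal/mol and leaves 0.7 kcal/mol: within the allowance; here the barrier at B3LYP-D3(BJ)/def2-SVP taken as it is lies nearer than the sum. The 33 steps counted include this step.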